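Notes to self on the closure of `N/[CH:5]=[CH:3]/[CH:2]=[CH:6]/O` to `NC1C=CC1O`, forecast before calculation.

The forecaster thought at once of a thermal four-electron electrocyclic ring closure with the two ends turning in the same sense. What the drawing shows is simple. The open chain runs C5, C3, C2, C6, with the amino group on C5 and the hydroxy group on C6. In the product these four carbons make a four-membered ring. The bond C6-C5 forms. C6-C2 drops to a single bond, C5-C3 drops to a single bond, and C2-C3 rises to a double bond. Nothing breaks outright. With labels: `N/[CH:5]=[CH:3]/[CH:2]=[CH:6]/O>>N[CH:5]1[CH:6](O)[CH:2]=[CH:3]1`.

Now the reasoning toward the numbers. The forecaster reasoned that closing a diene to a small ring should cost energy, since the new sigma bond would not pay for the pi bond that is given up and for the penalty of the small ring. It expected a high barrier for the unsubstituted parent on those grounds. The forecaster argued that the lone pairs of the two heteroatom groups at the termini could spread into the developing orbital array, and that this should take something off the barrier. The forecaster assumed that the chain would need its s-cis arrangement to close, and that an s-trans reference minimum would add something back. Its barrier guess was the balance of these effects. For the forming bond the forecaster pictured the termini at the separation it thought usual for a closure of this type. The forecaster judged that an energy-costing closure should put the transition state on the late side.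

On to the calculation, geometry before energy. The reacting atoms at the saddle point form a ring of four atoms, and along the path the bonds change in one stage. The optimised saddle point has C6-C5 measuring 2.10 Å at the transition state; the same bond ends up as C6-C5 measuring 1.60 Å at the product end of the path. About that distance: the blind forecast of 2.15 Å for C6-C5 at the transition state is 0.05 Å longer than the calculated value and counts as a hit.

A convention for what comes next: by bond order is meant the Wiberg bond order in the IAO basis, by charge the IAO charge. The saddle point shows C6-C5 with a bond order of 0.50 at the transition state, and in the carbon chain C6-C2 with a bond order of 1.25, C2-C3 with a bond order of 1.63 and C5-C3 with a bond order of 1.24. Counted as progress, C6-C5 has covered 52% of the way to its product bond order. The charges on the two termini are worth a line for later. The calculation finds 0.04 e on C6 at the reactant end of the path and 0.02 e on C6 at the transition state. For the other terminus it is -0.03 e on C5 at the reactant end of the path and -0.04 e on C5 at the transition state. The blind forecast that the transition state would be late does not hold: the transition state is central.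

Finally the energies, and one more convention: what follows is electronic energy at B3LYP-D3(BJ)/def2-SVP in the gas phase wherever nothing else is named, with each barrier counted from the minimum at the reactant end of the path. The two ends of the path are separated by a 19.1 kcal/mol reaction energy in electronic energy between the minima at the two ends of the path at B3LYP-D3(BJ)/def2-SVP in the gas phase. The climb to the saddle point comes out as a 34.2 kcal/mol barrier in electronic energy above the minimum at the reactant end of the path at B3LYP-D3(BJ)/def2-SVP in the gas phase. Set against this number, the blind forecast of 40.0 kcal/mol for the barrier in electronic energy above the minimum at the reactant end of the path at B3LYP-D3(BJ)/def2-SVP in the gas phase lies 5.8 kcal/mol over the calculated value.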